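What sits at the reacting atoms? In the alkene `N#CCOC(=O)[CH:1]=[CH2:9]`, C1 bears one hydrogen and the ester group, which carries a cyanomethyl group on its single-bonded oxygen, while C9 is a bare methylene end. In nitrous oxide, `[N-:3]=[N+:4]=[O:7]`, N3 and O7 stand at the two ends with N4 between them; N3 has a formal negative charge and N4 a formal positive one. The reaction as drawn is `[N-:3]=[N+:4]=[O:7].N#CCOC(=O)[CH:1]=[CH2:9]>>N#CCOC(=O)[C@@H:1]1[O:7][N:4]=[N:3][CH2:9]1`. As drawn, from left to right, this step is a 1,3-dipolar cycloaddition of nitrous oxide to an alkene.

Which bonds change? Two bonds form in the same step: O7-C1 forms at the ester-bearing carbon, and N3-C9 forms at the methylene end. C1-C9 drops to a single bond, and O7-N4 drops to a single bond.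

What is new in the product? `N#CCOC(=O)[C@H:1]1[CH2:9][N:3]=[N:4][O:7]1` has a five-membered ring containing both new bonds. C1 is now a stereocentre bearing O7, the ester group and one hydrogen. C9 is a ring methylene, and neither N3 nor N4 bears a formal charge.

The geometries come from B3LYP-D3(BJ)/def2-SVP; the barriers, electronic energies in the gas phase, count from the separated molecules. 31.4 kcal/mol at M06-2X/def2-TZVP, 28.8 kcal/mol at ωB97M-V/def2-TZVP: this step's barrier moves by -2.6 kcal/mol between the two. For that change the class's median is -3.1 kcal/mol over 79 steps computed alike; eight of ten lie between -3.5 kcal/mol and -2.7 kcal/mol; this step lies over the upper end of that span. For a next step of this class computed alike, add the class's median to its barrier at M06-2X/def2-TZVP and allow 0.4 kcal/mol either way for the barrier at ωB97M-V/def2-TZVP: eight of ten or more of the counted steps lay inside. For this step the sum of 31.4 kcal/mol and the median is 28.3 kcal/mol; the barrier at ωB97M-V/def2-TZVP is 28.8 kcal/mol, 0.5 kcal/mol away, outside the allowance; without the median the distance is 2.6 kcal/mol. This step belongs to the 79 steps counted.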